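Bonds to account for in `COC(=O)[C:5]1=[C:9](c2ccc(C#N)cc2)[O:2][C:10](=[O:7])[C:8]1=[O:1]>>COC(=O)[C:5]([C:9](c1ccc(C#N)cc1)=[O:2])=[C:8]=[O:1].[C-:10]#[O+:7]`: O2-C10 breaks, C10-C8 breaks, and the drawing has no bond that forms. The drawn reactant has a five-membered ring. Its members are C5, C9, O2, C10 and C8. C10 carries O7, C8 carries O1, C5 carries the ester group and C9 carries the cyanophenyl ring. Cut both bonds at C10 and that carbon has only O7 left as a partner, so it leaves the ring as carbon monoxide. The rest opens into a chain. The drawing then needs new bookkeeping along that chain: O2-C9 rises to a double bond, C8-C5 rises to a double bond, and C5-C9 drops to a single bond, while in the departing carbon monoxide C10-O7 rises to a triple bond.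

The step drawn here, read from left to right, is a loss of carbon monoxide from a furan-2,3-dione to an alpha-oxoketene.

Questions for later me: how high is the saddle point between these two ends? One saddle point can carry several numbers called the barrier, so how far apart do they sit when the level changes? And where does the step end, counted against where it began?

What follows is electronic energy at ωB97M-V/def2-TZVP on geometries from B3LYP-D3(BJ)/def2-SVP in the gas phase wherever nothing else is named, with each barrier counted from the reactant at its lowest located minimum. For this step, the calculation gives a 26.9 kcal/mol barrier in electronic energy above the reactant at its lowest located minimum at ωB97M-V/def2-TZVP//B3LYP-D3(BJ)/def2-SVP in the gas phase.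

Next come the same structures under other levels. Keeping the structures of the saddle point and of the minima on both sides as B3LYP-D3(BJ)/def2-SVP gave them, the barrier in electronic energy above the reactant at its lowest located minimum in the gas phase is 29.9 kcal/mol at B3LYP-D3(BJ)/def2-SVP, 29.0 kcal/mol at B3LYP/6-31G(d), 32.5 kcal/mol at PBE0-D3(BJ)/def2-TZVP and 26.9 kcal/mol at ωB97M-V/def2-TZVP. Against the level that supplied the geometries, in electronic energy in the gas phase, the change from B3LYP-D3(BJ)/def2-SVP to B3LYP/6-31G(d)//B3LYP-D3(BJ)/def2-SVP moves the barrier, counted from the reactant at its lowest located minimum, by 0.8 kcal/mol, which counts as about the same. On the same reference, in electronic energy in the gas phase, the change from B3LYP-D3(BJ)/def2-SVP to PBE0-D3(BJ)/def2-TZVP//B3LYP-D3(BJ)/def2-SVP raises the barrier, counted from the reactant at its lowest located minimum, by 2.6 kcal/mol.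

Now for where the step leads. The step has a reaction energy in electronic energy between the minima at the two ends of the path at B3LYP-D3(BJ)/def2-SVP in the gas phase that comes to 17.4 kcal/mol. It also has a reaction energy in electronic energy between the minima at the two ends of the path at ωB97M-V/def2-TZVP//B3LYP-D3(BJ)/def2-SVP in the gas phase that comes to 8.5 kcal/mol.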